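We write the step on the board: `CS(=O)(=O)[C-:6]([N+:7](C)=[CH2:4])[C:9](C)=[O:5]>>CS(=O)(=O)[C:6]1=[C:9](C)[O:5][CH2:4][N:7]1C`. The one bond we have to make is C4-O5, from the methylene carbon on N7 to the carbonyl oxygen. No bond has to break outright. N7-C4 drops to a single bond. C9-O5 drops to a single bond. C6-C9 rises to a double bond. C6 carries the methylsulfonyl group and a formal negative charge, N7 carries a formal positive charge, and in the drawn product both charges are gone. The five atoms C6, C9, O5, C4 and N7 make up the ring of the product. As drawn, from left to right, this step is a ring closure of an acyl azomethine ylide to a 4-oxazoline.

The saddle point and the minima on both sides were optimised at B3LYP-D3(BJ)/def2-SVP, and every other level we quote is a single point on those geometries. How high is the barrier at the geometry's own level? What does each of the other levels do to that barrier? And what becomes of the reaction energy? Here the level is B3LYP-D3(BJ)/def2-SVP in the gas phase, energies are told in electronic energy and a barrier is measured from the reactant at its lowest located minimum, save where something else is named.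

We take the shifts ahead of the barriers themselves, one level at a time, with the geometry's own level as the reference. We begin with the level that brings another functional and another basis set. With B3LYP-D3(BJ)/def2-SVP as the reference, M06-2X/6-31G(d)//B3LYP-D3(BJ)/def2-SVP moves the barrier, counted from the reactant at its lowest located minimum, by no more than 0.8 kcal/mol, in electronic energy in the gas phase: the two values count as about the same. Next comes the level that keeps the basis set of the reference: with B3LYP-D3(BJ)/def2-SVP as the reference, PBE0-D3(BJ)/def2-SVP//B3LYP-D3(BJ)/def2-SVP moves the barrier, counted from the reactant at its lowest located minimum, by no more than 1.0 kcal/mol, in electronic energy in the gas phase: the two values count as about the same. Then we keep that functional and take the other basis set, and with B3LYP-D3(BJ)/def2-SVP as the reference, PBE0-D3(BJ)/def2-TZVP//B3LYP-D3(BJ)/def2-SVP gives a barrier, counted from the reactant at its lowest located minimum, that is 1.4 kcal/mol lower, in electronic energy in the gas phase.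

Now the barriers themselves, in the same order of levels. The barrier in electronic energy above the reactant at its lowest located minimum in the gas phase, always with the saddle point and the minima on both sides as optimised at B3LYP-D3(BJ)/def2-SVP, comes to 2.2 kcal/mol at B3LYP-D3(BJ)/def2-SVP, 3.0 kcal/mol at M06-2X/6-31G(d), 1.2 kcal/mol at PBE0-D3(BJ)/def2-SVP and 0.8 kcal/mol at PBE0-D3(BJ)/def2-TZVP.

What about the two ends of the path, the open structure and the ring? The step between them carries a -12.3 kcal/mol reaction energy at B3LYP-D3(BJ)/def2-SVP in the gas phase, in electronic energy, between the reactant and the product, each at its lowest located minimum. Next comes a -19.4 kcal/mol reaction energy at M06-2X/6-31G(d)//B3LYP-D3(BJ)/def2-SVP in the gas phase, in electronic energy, between the reactant and the product, each at its lowest located minimum. After it we write down a -16.7 kcal/mol reaction energy at PBE0-D3(BJ)/def2-SVP//B3LYP-D3(BJ)/def2-SVP in the gas phase, in electronic energy, between the reactant and the product, each at its lowest located minimum. The last of the four on our board is a -17.1 kcal/mol reaction energy at PBE0-D3(BJ)/def2-TZVP//B3LYP-D3(BJ)/def2-SVP in the gas phase, in electronic energy, between the reactant and the product, each at its lowest located minimum.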